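The forecaster could see the drawn structures, the list of changing bonds and the method, and had no computed number in view. The reactant is `C/[C:9]([C:6](=O)O)=[CH:3]/[O:7]O`, an alkene whose carbon C9 bears a methyl group and the carboxyl carbon C6, while C3 bears the hydroperoxy oxygen O7. The products are `C[C:9]#[CH:3]` and `O=[C:6](O)[O:7]O`. Between these pictures C6-O7 forms, C6-C9 breaks and C3-O7 breaks, and in the drawn product C9-C3 is a triple bond. The reacting atoms C9, C3, O7 and C6 make up a ring of four atoms at the transition state.

The forecaster reasoned that the hydroperoxy group and the carboxyl group sit on the same side of the double bond, so that O7 could reach C6. It reasoned that orbital overlap in a four-centre arrangement would be poor. Both breaking bonds were expected to be strong, because each was thought to sit on a trigonal carbon. The forecaster argued that conjugation with the alkene should strengthen C6-C9, and that lone-pair donation from oxygen should strengthen C3-O7. The forecaster thought that attack of an O7 lone pair on an electrophilic C6 would reduce the cost somewhat, and it thought that the methyl group would contribute only weakly. From these points a very high barrier was expected. The forecaster judged that the products would be costly to make, so it expected a transition state close to them in appearance. The forecaster pictured C3-O7 as largely broken there, and it expected C6-O7 to be advanced but still longer than a normal single bond.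

The RGD1 data set gives the saddle point and the energies: electronic energies at B3LYP-D3/TZVP in the gas phase, each side as the set optimised it, each molecule on its own. Ours, on the set's geometries, are the bond orders (Wiberg, IAO basis) and the IAO charges, at B3LYP-D3(BJ)/def2-SVP. The set assigned the saddle point to this reaction with a trained classifier, and it reports no path followed from it at a DFT level.

In the four-membered ring the optimised saddle point has C6-O7 at 1.56 Å at the transition state. For this new bond, the forecast of 1.65 Å for C6-O7 was 0.09 Å too long, which counts as a hit. The vinylic carbon-oxygen bond comes next, and the calculation places C3-O7 at 2.01 Å. The forecast of 2.05 Å for C3-O7 was 0.04 Å too long, which counts as a hit. The third changing bond appears with C6-C9 at 1.83 Å. The bond orders describe the same picture: the bond order of C6-C9 at the transition state, 0.48, is larger than that of C3-O7, 0.30, and the ring also shows a bond order of 0.70 for C6-O7 at the transition state and a bond order of 2.25 for C9-C3. As shares of the change, C6-O7 has made 67% of its change in bond order, C6-C9 has made 53% of its change in bond order, and C3-O7 has made 73% of its change in bond order. The three forming and breaking bonds have made 64% of their change in bond order on average. On the position of the saddle point between the two sides: the blind forecast that the transition state would be late holds: the transition state is late. The energies close the account. The data set has a reaction energy of 33.6 kcal/mol. For the back reaction it has a reverse barrier above the separate products that comes to 48.4 kcal/mol. In the forward direction the computed result is a barrier of 82.1 kcal/mol above the reactant. Regarding this height, the blind forecast of 90.0 kcal/mol for the barrier was 7.9 kcal/mol too high.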